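The drawn reaction, `CC(C)(C)/[N:9]=[CH:8]/[CH:2]=[N+:1]=[N-:5]>>CC(C)(C)[n:9]1[cH:8][cH:2][n:1][n:5]1`, carries a tert-butyl group on N9, one reacting end; the other end, N5, is the terminal nitrogen of the diazo group, carries no substituent and bears a formal negative charge, while its neighbour N1 bears the formal positive charge. As drawn, from left to right, this step is a ring closure of an alpha-diazoimine to a 1,2,3-triazole. C8 and C2, each with one hydrogen, link N9 to N1 in the open chain. The new bond N9-N5 closes a five-membered ring. N9-C8 and C2-N1 drop to single bonds, and C8-C2 rises to a double bond. In the product the formal charges of N1 and N5 are gone, and N9 bears the tert-butyl group, C8 and N5. Both barriers are electronic energies in the gas phase, counted from the reactant at its lowest located minimum, on geometries from B3LYP-D3(BJ)/def2-SVP. -0.9 kcal/mol: by so much this step's barrier moves from B3LYP/def2-SVP, 7.4 kcal/mol, to B3LYP-D3(BJ)/def2-SVP, 6.5 kcal/mol. Among the 80 steps of its class computed alike the median move is -0.6 kcal/mol; between -1.1 kcal/mol and +0.1 kcal/mol lie eight of ten: this step lies inside that span. The class moves by -0.6 kcal/mol in the median, by less than its allowance; on a single step the median may help or not; for a next step computed alike expect the barrier at B3LYP-D3(BJ)/def2-SVP within 0.7 kcal/mol of its barrier at B3LYP/def2-SVP plus the class's median: in the class itself that held for eight of ten or more of the steps. If nothing is added, this step's barrier at B3LYP/def2-SVP is 0.9 kcal/mol off the one at B3LYP-D3(BJ)/def2-SVP; the class's median added gives a sum of 6.8 kcal/mol, 0.3 kcal/mol away: within the allowance. This step belongs to the 80 steps counted.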